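How high is the barrier when the benzene ring of this molecule turns against its fused partner? Begin with the drawing. `C(C)CCN(c1nc(C)[n:7][c:2]2[n:8](-[c:4]3[c:6](cc(c[c:3]3[CH3:10])C)[CH3:5])[cH:9]nc12)CC` You are looking at a fused pair of rings, a six-membered ring and a five-membered ring, which share the bond from C2 to its neighbouring carbon. N7 sits in the six-membered ring, which also carries a methyl group and an amino nitrogen bearing a butyl chain and an ethyl chain. N8 and C9 sit in the five-membered ring. From N8 a single bond runs to C4 of a benzene ring, and that ring holds methyl groups at C3, at C6 and at the carbon opposite C4. Both energies and geometries were taken from a neural network potential, OrbMol v2. Every shape and energy below comes from that one source.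

What moves here? The benzene ring, carried about N8-C4. The step is a biaryl-type turn through the plane. What flanks that axis? Around N8-C4, C6 bears a methyl group, C3 bears a methyl group, C2 belongs to a fused ring and C9 bears a hydrogen. And who meets whom on the way? Going through the plane brings C2 past C3 and C9 past C6.

How far does the axis turn? In the first minimum the twist about N8-C4 is about 80°, at the saddle point 7°, in the second minimum about 75°. How fully do the rings line up? At the transition state the torsion angle C2-N8-C4-C6 comes to -175°. How near do the passing atoms come? Where C2 passes C3, N7···H10 closes to 2.38 Å in the transition structure. Where C9 passes C6, H9···H5 closes to 1.88 Å in the transition state. Does the axis bond answer as well? N8-C4 goes from 1.43 Å in the first minimum to 1.45 Å at the saddle and to 1.43 Å in the second minimum. And the angle at N8? In the first minimum the angle C2-N8-C4 is 127°, at the saddle point 133°, in the second minimum 127°. A word on the origin of these numbers. The potential was built to copy ωB97M-V/def2-TZVPD. Now the energies. Gas-phase electronic energy is meant, measured from the starting minimum, unless said otherwise. The turn costs a barrier of 27.7 kcal/mol in electronic energy. The barrier belongs to a single initial conformer. Add the vibrational terms and you read 30.0 kcal/mol as the free energy of activation at 298 K (Grimme's treatment of low modes). Is the end level with the start? End minus start comes to 0.0 kcal/mol in electronic energy, and the two count as level. In free energy at 298 K, end minus start is -0.3 kcal/mol. What of the other sense of turn? A turn in the opposite sense is equivalent in the drawing, as one ring is symmetric about the axis, and was not computed.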